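Question: how high is the barrier for the addition of `[CH:5]#[N+:1][O-:2]` to `CC(=O)O[C:7]1=[CH:4]CCC1`, and how does that number depend on the way it is quoted?

Start from the drawn structures. C5 carries only a hydrogen and is bonded to N1, which bears the positive formal charge; O2 bears the negative one. In the second molecule C7 and C4 share the double bond of a five-membered carbon ring. C7 carries the acetoxy group, C4 a hydrogen. The product `CC(=O)O[C@@:7]12[CH:5]=[N:1][O:2][C@@H:4]1CCC2` has the new bonds C5-C7 and O2-C4, and C7-C4 drops to a single bond while C5-N1 drops from a triple to a double bond. The reacting atoms make a ring of five atoms at the saddle point.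

The forecaster reasoned that the ester oxygen on C7 feeds electron density toward C4. It reasoned that C5 is the electrophilic end of the dipole, so that joining C5 to C7 should run against the electronic pairing and cost something extra. The lone hydrogen on C5 was expected to make the approach to the substituted C7 easy. The forecaster judged this dipole intrinsically reactive toward plain alkenes, and it thought that substitution and mismatch would add to the barrier. For the reaction energy the forecaster argued that trading two pi bonds for two sigma bonds and cancelling the formal charges should release much energy. It expected the fused bicycle and the lost conjugation of the enol acetate to trim that release.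

A convention is needed here: what follows is electronic energy at ωB97M-V/def2-TZVP on geometries from B3LYP-D3(BJ)/def2-SVP in the gas phase wherever nothing else is named, with each barrier counted from the separated molecules. For the climb to the saddle point the calculation finds a barrier of 14.5 kcal/mol in electronic energy above the separated molecules at ωB97M-V/def2-TZVP//B3LYP-D3(BJ)/def2-SVP in the gas phase. The blind forecast of 15.5 kcal/mol for the barrier in electronic energy above the separated molecules at ωB97M-V/def2-TZVP//B3LYP-D3(BJ)/def2-SVP in the gas phase came out 1.0 kcal/mol too high, which counts as a hit. On the energy of the whole step, the blind forecast of -40.0 kcal/mol for the reaction energy in electronic energy between the separate, relaxed molecules of the two sides at ωB97M-V/def2-TZVP//B3LYP-D3(BJ)/def2-SVP in the gas phase came out 13.0 kcal/mol too high.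

Next, the level of theory: keeping the structures of the saddle point and of the minima on both sides as B3LYP-D3(BJ)/def2-SVP gave them, the barrier in electronic energy above the separated molecules in the gas phase is 10.3 kcal/mol at B3LYP-D3(BJ)/def2-SVP, 10.6 kcal/mol at PBE0-D3(BJ)/def2-SVP, 12.6 kcal/mol at PBE0-D3(BJ)/def2-TZVP, 14.7 kcal/mol at ωB97X-D/6-311+G(d,p) and 14.5 kcal/mol at ωB97M-V/def2-TZVP. Against the geometry's own level, in electronic energy in the gas phase, the change from B3LYP-D3(BJ)/def2-SVP to PBE0-D3(BJ)/def2-SVP//B3LYP-D3(BJ)/def2-SVP moves the barrier, counted from the separated molecules, by 0.4 kcal/mol, which counts as about the same. With the other basis, in electronic energy in the gas phase, the change from B3LYP-D3(BJ)/def2-SVP to PBE0-D3(BJ)/def2-TZVP//B3LYP-D3(BJ)/def2-SVP raises the barrier, counted from the separated molecules, by 2.4 kcal/mol. Further, in electronic energy in the gas phase, the change from B3LYP-D3(BJ)/def2-SVP to ωB97X-D/6-311+G(d,p)//B3LYP-D3(BJ)/def2-SVP raises the barrier, counted from the separated molecules, by 4.4 kcal/mol.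

The medium comes at the end. Going from the gas phase to a conductor-like polarizable continuum model of toluene at B3LYP-D3(BJ)/def2-SVP, in electronic energy, raises the barrier, counted from the separated molecules, by 1.3 kcal/mol, and going from the gas phase to the SMD (solvation model based on density) continuum model of toluene at B3LYP-D3(BJ)/def2-SVP, in electronic energy, raises the barrier, counted from the separated molecules, by 1.5 kcal/mol. For acetonitrile, going from the gas phase to a conductor-like polarizable continuum model of acetonitrile at B3LYP-D3(BJ)/def2-SVP, in electronic energy, raises the barrier, counted from the separated molecules, by 2.5 kcal/mol, and going from the gas phase to the SMD (solvation model based on density) continuum model of acetonitrile at B3LYP-D3(BJ)/def2-SVP, in electronic energy, raises the barrier, counted from the separated molecules, by 2.0 kcal/mol.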